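Which bonds have to be made and which lost, between which labelled atoms, in `CO[CH:6]=[C:8]=O.C1CO[CH:7]=[CH:5]C1>>CO[C@@H:6]1[C:8](=O)[C@H:7]2OCCC[C@@H:5]12`? The step drawn here, read from left to right, is a [2+2] cycloaddition of a ketene with an alkene to a cyclobutanone. C6-C5 and C8-C7 are the new bonds, and C6-C8 and C7-C5 each drops to a single bond. On the left stands `CO[CH:6]=[C:8]=O`, a ketene: C8 is its central carbon, double-bonded to C6 and to an oxygen, and C6 carries a methoxy group and one hydrogen. Beside it stands `C1CO[CH:7]=[CH:5]C1`, a six-membered ring of five carbons and one oxygen, with three methylene groups in the ring. Its two alkene carbons are C7 and C5, each with one hydrogen. The ring oxygen is bonded to C7, and a methylene group is bonded to C5. On the right stands `CO[C@@H:6]1[C:8](=O)[C@H:7]2OCCC[C@@H:5]12`, a bicycle in which a four-membered ring and a six-membered ring share one bond. The shared bond is C7-C5. C8 is the ketone carbon of the product. C6, C7 and C5 each carry a stereo mark in the drawing. Each reaction energy is taken between the separate, relaxed molecules of the two sides; one set of geometries, optimised at B3LYP-D3(BJ)/def2-SVP, serves both levels; the comparison is of electronic energies in the gas phase. This step's reaction energy reads -28.4 kcal/mol at M06-2X/def2-TZVP and -31.3 kcal/mol at ωB97M-V/def2-TZVP; the shift is -2.9 kcal/mol. Among the 85 steps counted for this class, the same change of level shifts the reaction energy by -2.9 kcal/mol in the median, by -3.6 kcal/mol to -2.5 kcal/mol in eight of ten; among those counted, this step lies inside that span. For a further step of this class, the estimate of the reaction energy at ωB97M-V/def2-TZVP is the value at M06-2X/def2-TZVP less 2.9 kcal/mol, allowing 0.7 kcal/mol, as far as that span reaches from the median; such a margin covers the move from one level to the other and says nothing of the error left at the second. Worked on this step, -28.4 kcal/mol less 2.9 kcal/mol makes -31.3 kcal/mol: the value at ωB97M-V/def2-TZVP, to the tenth.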